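Take a forecaster who has the structures, the list of bonds that change, the level and the medium, and no number from the calculation. Here is what it had in front of it: `O=[C:3]=[NH:9].CN[CH:4]([NH2:2])[CH3:6]>>O=[C:3]([NH2:9])[CH3:6].[H]/[N:2]=[CH:4]/NC`. Partner A is `CN[CH:4]([CH3:6])[NH2:2]`, which bears N2, C4, C6 and H2, and partner B is `[NH:9]=[C:3]=O`, which bears C3 and N9.

Read the drawing with me. C4 carries N2, the methyl carbon C6 and a methylamino group. C3 stands between the oxygen and N9. What has to happen? C6 moves from C4 to C3, and H2 moves from N2 to N9. Two bonds form, C6-C3 and N9-H2, and two break, C4-C6 and N2-H2. Along the way C4-N2 gains double-bond character and C3-N9 drops to a single bond. At the transition state the reacting atoms form a ring of six atoms.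

What would you predict from that alone? The forecaster reasoned that a saturated carbon passing between two heavy atoms would cost more than a hydrogen shift. The forecaster expected help from the methylamino nitrogen on C4 and from C3, but only enough to trim the barrier. The forecaster pictured the methyl roughly midway between C4 and C3. It expected C4-C6 to be stretched and H2 to stand partway across between the two nitrogens. The forecaster judged the methyl transfer symmetric in character. It concluded that the transition state would lie central between the two ends.

Now open the calculation. Throughout, energies are given in electronic energy at ωB97M-V/def2-TZVP//B3LYP-D3(BJ)/def2-SVP in the gas phase, unless something else is named, and a barrier is counted from the separated molecules. The step as a whole comes out with a reaction energy in electronic energy between the separate, relaxed molecules of the two sides at ωB97M-V/def2-TZVP//B3LYP-D3(BJ)/def2-SVP in the gas phase that comes to -8.4 kcal/mol. And how high is the climb? The calculation gives a 60.5 kcal/mol barrier in electronic energy above the separated molecules at ωB97M-V/def2-TZVP//B3LYP-D3(BJ)/def2-SVP in the gas phase. The blind forecast of 52.0 kcal/mol for the barrier in electronic energy above the separated molecules at ωB97M-V/def2-TZVP//B3LYP-D3(BJ)/def2-SVP in the gas phase was 8.5 kcal/mol too low.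

What does it cost to force the two partners into shape? Here the electronic distortion energy of partner A at B3LYP-D3(BJ)/def2-SVP in the gas phase, 55.6 kcal/mol, is larger than that of partner B, 22.0 kcal/mol. Set against that stands an electronic interaction energy of -25.7 kcal/mol between the two distorted partners at the transition state at B3LYP-D3(BJ)/def2-SVP in the gas phase.

Now the atoms themselves. The methyl starts out on C4. The optimised structures have C4-C6 measuring 1.54 Å at the reactant end of the path and C4-C6 measuring 2.18 Å at the transition state. The forecast of 2.15 Å for C4-C6 was 0.03 Å too short, which counts as a hit.

The hydrogen comes next, on its way to N9. Against N9-H2 measuring 1.03 Å at the product end of the path stands N9-H2 measuring 1.87 Å at the transition state. The forecast of 1.30 Å for N9-H2 was 0.57 Å too short.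

What of the remaining two bonds? You find C6-C3 measuring 2.17 Å and N2-H2 measuring 1.04 Å, beside N2-H2 measuring 1.02 Å at the reactant end of the path. What motion carries the atoms across the top? The saddle point has a single imaginary frequency of 575i cm-1. C6-C3 makes up 51% of the stretching of the four forming and breaking bonds in the imaginary mode, and C4-C6 makes up 40% of the stretching of the four forming and breaking bonds in the imaginary mode.

For what follows, charges are IAO charges and bond orders are Wiberg bond orders in the IAO basis, at B3LYP-D3(BJ)/def2-SVP. Which way does charge travel? Partner A has given up 0.26 e of charge at the transition state, and partner B has taken up 0.26 e of charge at the transition state. And the frontier orbitals? Here the gap from the HOMO of partner B to the LUMO of partner A at B3LYP-D3(BJ)/def2-SVP, 9.7 eV, is larger than the gap from the HOMO of partner A to the LUMO of partner B at B3LYP-D3(BJ)/def2-SVP, 6.0 eV.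

How far have the bonds come? C4-C6 has covered 59% of the way to its product bond order at the transition state, and C6-C3 has covered 34% of the way to its product bond order. For the two bonds to H2, N2-H2 has covered 14% of the way to its product bond order, and N9-H2 has covered 11% of the way to its product bond order. Over all of them, the four forming and breaking bonds have made 29% of their change in bond order on average. The blind forecast that the transition state would be central does not hold: this is an early transition state.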